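Look at this step with me, and look at the structures alone: `CO[c:9]1o[cH:5][cH:4][cH:6]1.c1coc(C[CH:2]=[O:1])n1>>CO[C@:9]12O[C@H:5]([CH:4]=[CH:6]1)[O:1][C@H:2]2Cc1ncco1`. The forecaster reasoned that the methoxy group on C9 should make the ring electron-rich. As drawn, from left to right, this step is a hetero-Diels-Alder reaction of a diene with a heterodienophile. Partner A is `CO[c:9]1[cH:6][cH:4][cH:5]o1`, which bears C4, C5, C6 and C9, and partner B is `[O:1]=[CH:2]Cc1ncco1`, which bears O1 and C2.

What can you read off the drawing? Partner A is a five-membered ring with one oxygen in it, and C9 carries the methoxy group right beside that oxygen. C5 stands on the other side of the ring oxygen, and C4 and C6 link C5 back to C9. Partner B has its aldehyde group, C2 double-bonded to O1, on a methylene end that leads to a second five-membered ring. Two bonds form, C9-C2 and C5-O1. C2-O1 drops to a single bond. C9-C6 and C4-C5 drop to single bonds as well, and C6-C4 rises to a double bond. In the product, the old ring oxygen bridges C9 and C5.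

Which end of the ring should bond to the aldehyde carbon? The forecaster reasoned that C5 should, since positive charge left at C9 would be stabilised by the methoxy group and the ring oxygen. The drawing pairs the atoms the other way, C9 with C2 and C5 with O1. The forecaster judged this pairing a mismatch that would push the barrier up. Disrupting the ring should cost energy as well, and an unactivated aliphatic aldehyde should be a reluctant partner. The forecaster weighed these costs and named a figure for the barrier.

What about the shape at the saddle point? The forecaster expected C9-C2 to be the shorter forming bond, since it joins the more polarizable carbon termini. C5-O1 was expected to be the longer one. Both distances should lie inside a van der Waals contact and away from their final values, and the forecaster concluded that the transition state would be central.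

Now turn to the calculation. The path computed here is the exo one, and at the saddle point the reacting atoms form a ring of six atoms. The saddle point has a single imaginary frequency of 514i cm-1, and the path has a single stage.

How long is the new carbon-carbon bond there? The optimised structure has C9-C2 measuring 1.89 Å at the transition state. The forecast of 2.08 Å for C9-C2 came out 0.19 Å too long.

And the carbon-oxygen bond? There you find C5-O1 measuring 2.04 Å. The forecast of 2.25 Å for C5-O1 came out 0.21 Å too long. For scale, the path ends with C9-C2 measuring 1.57 Å at the product end of the path and C5-O1 measuring 1.45 Å.

How far have the bonds come? A word on terms: by bond order is meant the Wiberg bond order in the IAO basis, by charge the IAO charge, at B3LYP-D3(BJ)/def2-SVP. The saddle point has C9-C2 with a bond order of 0.55 at the transition state and C5-O1 with a bond order of 0.35. The ring carbons take part as well, with C6-C4 with a bond order of 1.60, C9-C6 with a bond order of 1.16 and C4-C5 with a bond order of 1.25. On the aldehyde side stands C2-O1 with a bond order of 1.37. C9-C2 has made 60% of its change in bond order, and C5-O1 has made 38% of its change in bond order. The two forming bonds have made 49% of their change in bond order on average. The blind forecast that the transition state would be central holds: this is a central transition state.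

You can also watch the motion across the saddle. C9-C2 makes up 61% of the stretching of the two forming bonds in the imaginary mode, and C5-O1 makes up 39% of the stretching of the two forming bonds in the imaginary mode.

Where does the charge go? Partner A has given up 0.29 e of charge at the transition state, and partner B has taken up 0.29 e of charge at the transition state. On the aldehyde oxygen you see -0.37 e on O1 at the reactant end of the path and -0.48 e on O1 at the transition state. Now compare the frontier orbitals of the two partners. The gap from the HOMO of partner B to the LUMO of partner A at B3LYP-D3(BJ)/def2-SVP, 7.5 eV, is larger than the gap from the HOMO of partner A to the LUMO of partner B at B3LYP-D3(BJ)/def2-SVP, 4.5 eV.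

Now the energies. What follows is enthalpy at M06-2X/def2-TZVP on geometries from B3LYP-D3(BJ)/def2-SVP in the gas phase, with each barrier counted from the separated molecules, wherever nothing else is named. What does it cost to bring the two molecules into shape? The electronic distortion energy of partner A at B3LYP-D3(BJ)/def2-SVP in the gas phase, 30.9 kcal/mol, is larger than that of partner B, 20.1 kcal/mol. The 30.9 kcal/mol of electronic energy to distort partner A, the 20.1 kcal/mol of electronic energy to distort partner B and the electronic interaction energy of -30.2 kcal/mol between them add up to the barrier of 20.8 kcal/mol in electronic energy above the separated molecules at B3LYP-D3(BJ)/def2-SVP in the gas phase. Across the whole step, the calculation has a 0.7 kcal/mol reaction energy in enthalpy between the separate, relaxed molecules of the two sides at M06-2X/def2-TZVP//B3LYP-D3(BJ)/def2-SVP in the gas phase.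

So how high is the barrier? One set of structures, the saddle point and the minima on both sides as optimised at B3LYP-D3(BJ)/def2-SVP, gives a barrier in enthalpy above the separated molecules in the gas phase of 21.5 kcal/mol at B3LYP-D3(BJ)/def2-SVP, 20.1 kcal/mol at B3LYP-D3(BJ)/6-31G(d), 18.6 kcal/mol at PBE0-D3(BJ)/def2-SVP, 23.9 kcal/mol at ωB97X-D/def2-SVP and 26.3 kcal/mol at M06-2X/def2-TZVP. The blind forecast of 27.0 kcal/mol for the barrier in enthalpy above the separated molecules at M06-2X/def2-TZVP//B3LYP-D3(BJ)/def2-SVP in the gas phase came out 0.7 kcal/mol too high, which counts as a hit.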